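`CC(C)/[CH:1]=[S+:6]/[O-:2].Clc1cccc([C:7]#[CH:3])c1`

Five atoms make up the ring in which the bonds change: C1, S6 and O2 from one molecule, C7 and C3 from the other. Note to self: keep straight which end meets which, because the alkyne has two different ends.

The three-atom partner is `CC(C)/C=[S+]/[O-]`, labelled `CC(C)/[CH:1]=[S+:6]/[O-:2]`. C1 carries one hydrogen and an isopropyl group and is double-bonded to S6. S6 bears the formal positive charge. O2, attached to S6, bears the formal negative charge. As drawn, the isopropyl group stands trans to O2 across the C1-S6 double bond.

The other partner is `C#Cc1cccc(Cl)c1`, labelled `Clc1cccc([C:7]#[CH:3])c1`, a terminal alkyne. C3 is the end carbon and bears a hydrogen. C7 is the inner carbon and bears a phenyl ring, which has a chlorine meta to the point where C7 is attached.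

Whole reaction: `CC(C)/[CH:1]=[S+:6]/[O-:2].Clc1cccc([C:7]#[CH:3])c1>>CC(C)[C@@H:1]1[S:6][O:2][CH:3]=[C:7]1c1cccc(Cl)c1`.

Two new bonds form in this step, C1-C7 and O2-C3. At the same atoms, C1-S6 drops to a single bond, and C7-C3 drops from a triple to a double bond. Nothing leaves: every atom of both molecules ends up in the product.

The product is `CC(C)[C@@H:1]1[S:6][O:2][CH:3]=[C:7]1c1cccc(Cl)c1`, a neutral five-membered ring of three carbons, one sulfur and one oxygen. Walking round it gives C1, S6, O2, C3, C7 and back to C1. The formal charges on S6 and O2 are gone. The isopropyl group and the hydrogen stay on C1, which is now a ring carbon and a stereocentre, drawn as one configuration. The chlorophenyl ring stays on C7, so it ends up on the ring's double bond, next to C1. C3 keeps its hydrogen and is the other carbon of that double bond, next to O2.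

A card of this reaction's class is counted over 49 reactions that we have computed ourselves, each with a path that joins its two ends; each is, as drawn, a 1,3-dipolar cycloaddition of a sulfine (a thiocarbonyl oxide) to an alkyne; all of them are computed here along the path that bonds the substituted carbon of the alkyne to the carbon end of the dipole, and vary in the group trans to the oxygen on the thiocarbonyl S-oxide's hydrogen-bearing carbon and in the group on the triple bond; of this reaction the same holds, and the card was counted without it. Energies are electronic energies at ωB97M-V/def2-TZVP//B3LYP-D3(BJ)/def2-SVP in the gas phase; a barrier counts from the separated molecules. The card's barriers have a median of 16.8 kcal/mol, which is the card's estimate for this reaction; eight of ten lie between 14.8 kcal/mol and 23.4 kcal/mol. How far such an estimate carries, the members show: left out in turn and given the median of the others, they are missed by 2.6 kcal/mol on the mean; for 53% of them the estimate lies within two kcal/mol. For this reaction the calculation gives a barrier of 20.7 kcal/mol. This barrier lies inside the span in which eight of ten of the card's barriers lie. The estimate is 3.9 kcal/mol too low; this miss is larger than the card's mean error, 2.6 kcal/mol. At the saddle point, C1-C7 measures 2.29 Å to 2.43 Å in eight of ten of the card's reactions; the estimate, their median, is 2.35 Å, the calculated length 2.39 Å, 0.04 Å apart; O2-C3 measures 1.92 Å to 2.09 Å in eight of ten of the card's reactions; the estimate, their median, is 2.02 Å, the calculated length 1.95 Å, 0.07 Å apart. Of the two forming bonds, estimate and calculation have the same one as the longer: C1-C7. The saddle point is early, judged by how far the bond changes have come.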